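`C[C:5](C)=[C:7]=O.COC[C:6]#[CH:1]`

C5-C6 and C7-C1 have to be made in `C[C:5](C)=[C:7]=O.COC[C:6]#[CH:1]>>COC[C:6]1=[CH:1][C:7](=O)[C:5]1(C)C`, and nothing has to be broken whole: C5-C7 drops to a single bond and C1-C6 drops to a double bond.

As drawn, from left to right, this step is a [2+2] cycloaddition of a ketene with an alkyne to a cyclobutenone.

What are the two molecules? The ketene is `C[C:5](C)=[C:7]=O`. Its C7 is double-bonded to oxygen as well as to C5, and its C5 bears two methyl groups. The alkyne is `COC[C:6]#[CH:1]`, a terminal one. Its C1 carries a hydrogen, and its C6 carries a methoxymethyl group.

Which end of the alkyne meets which end of the ketene? The dimethyl carbon C5 meets C6, the alkyne carbon with the methoxymethyl group. The carbonyl carbon C7 meets C1, the alkyne carbon with the hydrogen.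

What ring comes of this? The product is `COC[C:6]1=[CH:1][C:7](=O)[C:5]1(C)C`, with a four-membered ring of C5, C6, C1 and C7. The two methyl groups and the methoxymethyl group stand on neighbouring ring atoms, and the carbonyl group stands next to the ring's hydrogen-bearing alkene carbon.

A barrier is counted from the separated molecules; barriers are told in electronic energy, at B3LYP-D3(BJ)/def2-SVP; the geometries are those optimised in the gas phase, and a solvent model enters by single-point energies on them.

This step's barrier is 17.8 kcal/mol in the gas phase and 16.0 kcal/mol in a conductor-like polarizable continuum model of acetonitrile: the change of medium shifts the barrier by -1.8 kcal/mol.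

With 80 steps of this class counted, this change of medium moves the barrier by -1.7 kcal/mol in the median; -3.2 kcal/mol to -0.4 kcal/mol covers eight of ten steps; this step is one of the counted; it lies within that span.

Should a further step of the class come up, the barrier in the gas phase less 1.7 kcal/mol serves as the estimate of the one in the conductor-like model of acetonitrile; the margin on that is 1.5 kcal/mol, the span's greatest distance from the median; no error of a continuum model is in that margin, only the spread of the shift; with 1.5 kcal/mol of margin on 1.7 kcal/mol, eight cases of ten share the sign of the shift, while its size runs from -3.2 kcal/mol to -0.4 kcal/mol.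

Worked through for this step, 17.8 kcal/mol less 1.7 kcal/mol equals 16.1 kcal/mol; in the conductor-like model of acetonitrile the calculation finds 16.0 kcal/mol, so that 0.1 kcal/mol lies between the two, inside the margin; without the 1.7 kcal/mol of the rule the gap is 1.8 kcal/mol.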